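`CO[C@:10]12[CH:8]=[CH:6][C@H:4]([O:7][C:1]1=O)[CH:9]=[C:5]2C(F)(F)F>>CO[c:10]1[cH:8][cH:6][cH:4][cH:9][c:5]1C(F)(F)F.O=[C:1]=[O:7]`

`CO[C@@:10]12[CH:8]=[CH:6][C@@H:4]([O:7][C:1]1=O)[CH:9]=[C:5]2SC>>CO[c:10]1[cH:8][cH:6][cH:4][cH:9][c:5]1SC.O=[C:1]=[O:7]`

As drawn, from left to right, either reaction is a retro-Diels-Alder loss of carbon dioxide from the bicyclic adduct of a 2-pyrone and an alkyne.

The two reactants differ in one group, the one on C5: the trifluoromethyl member carries a trifluoromethyl group there, and the methylthio member carries a methylthio group, attached through sulfur. The rest of the drawing is common to both members, and I describe it once. Each reactant is bicyclic, and its rings have six atoms each. C10 and C4 are the bridgeheads; C10 carries a methoxy group and C4 a hydrogen. Three links run between these two atoms. One is the double bond between C8 and C6, with C8 on C10. The next is the double bond between C5 and C9, with C5 on C10 and C9 on C4. The third is the ester bridge: C1, with its carbonyl oxygen, sits on C10, and O7 joins C1 to C4.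

Two bonds break, C10-C1 and C4-O7. The ester bridge leaves as carbon dioxide, and O7-C1 rises to a double bond. C10, C8, C6, C4, C9 and C5 stay joined in one ring, which is a benzene ring in the product. C5 is in neither breaking bond. It stands next to C10, an atom that loses a bond, and the changed group sits on it. In the product the methoxy group and the changed group are on neighbouring ring carbons. The trifluoromethyl member gives `COc1ccccc1C(F)(F)F` and the methylthio member gives `COc1ccccc1SC`, each with `O=C=O`.

Electronic energy and the level B3LYP-D3(BJ)/def2-SVP apply to every barrier here; gaps of 1.0 kcal/mol or less are left uncalled; no structure is optimised anew in the solvent model: the geometries are the gas-phase ones; either member's barrier starts from the reactant at its lowest located minimum. The barriers in the gas phase are 12.8 kcal/mol for the trifluoromethyl member and 11.4 kcal/mol for the methylthio member; the methylthio member's is the lower by 1.4 kcal/mol. The trifluoromethyl member comes to a barrier of 12.2 kcal/mol in a conductor-like polarizable continuum model of acetonitrile, the methylthio member to one of 9.7 kcal/mol, a gap of 2.5 kcal/mol with the methylthio member as the lower. From the gas phase to the conductor-like model of acetonitrile the trifluoromethyl member's barrier moves by -0.6 kcal/mol and the methylthio member's by -1.7 kcal/mol; taken as the methylthio member's barrier less the trifluoromethyl member's, the gap is -1.4 kcal/mol in the gas phase and -2.5 kcal/mol in the conductor-like model of acetonitrile, a move of 1.1 kcal/mol. With 329 pairs of 247 reactions of this class counted, a gap moves by 0.4 kcal/mol in the median where a barrier moves by 1.0 kcal/mol (sizes alone), and by 0.7 kcal/mol or less in eight pairs of ten; where the gap is called in the gas phase, in 129 pairs, the order holds in the conductor-like model of acetonitrile in 109, turns in none and is too close to call in 20; this pair is among those counted. Should a further pair of this class come up, carry the gap over from the gas phase to the conductor-like model of acetonitrile unchanged and allow 0.7 kcal/mol, which covers eight cases of ten; a barrier by itself moves by 1.0 kcal/mol in the median, at least twice as far as a gap (0.4 kcal/mol); how true the continuum model is lies outside these numbers. This pair's gap moves by 1.1 kcal/mol, beyond the allowance of 0.7 kcal/mol; and the order stands: the lower barrier is the methylthio member's in the gas phase and in the conductor-like model of acetonitrile.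

How often such an estimate holds was counted on some computed cases of the class; for further cases it may hold less often.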